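How high is the barrier of this step, and how far does that number differ from one level of theory to another?

Begin with the ring of atoms in which the bonds change, and read it off the step as drawn: `C[C@@:9](c1ccc(Br)cc1)([CH2:8][CH:4]=[CH2:6])[CH:2]=[CH2:1]>>C/[C:9](c1ccc(Br)cc1)=[CH:2]\[CH2:1][CH2:6][CH:4]=[CH2:8]`. On the left, C9 carries four different groups: a methyl group, a benzene ring with bromine at the position opposite, a two-carbon arm made of C2 and C1, and a three-carbon arm made of C8, C4 and C6. The double bonds of the two arms are C2-C1 and C6-C4. Walk from C1 through C2, C9, C8 and C4 to C6: that chain has six atoms, and its two methylene ends, C1 and C6, are still apart. At the saddle point these reacting atoms form a ring of six.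

Now compare the two sides. C6-C1 forms and C8-C9 breaks. C4-C8 rises to a double bond, and C9-C2 rises to a double bond. C6-C4 drops to a single bond, and C2-C1 drops to a single bond. On the right, C9 has kept its methyl group and its benzene ring, and a single open chain runs through C2, C1, C6 and C4 to a methylene end at C8.

The step drawn here, read from left to right, is a Cope rearrangement.

The saddle point and the minima on both sides were optimised at B3LYP-D3(BJ)/def2-SVP in the gas phase, and every other level in this account is a single point on those same structures. In that saddle point the six atoms lie roughly as in the boat form of cyclohexane, not as in its chair form.

Two questions are open. How high does the saddle point stand above the reactant at each level? And what does each level give for the energy between reactant and product?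

Unless something else is named, barriers are counted from the reactant at its lowest located minimum and given in electronic energy, in the gas phase, at B3LYP-D3(BJ)/def2-SVP. The optimised structures themselves give a 35.1 kcal/mol barrier above the reactant at its lowest located minimum, in electronic energy at B3LYP-D3(BJ)/def2-SVP in the gas phase. The step as a whole comes out with a reaction energy of -5.8 kcal/mol between the reactant and the product, each at its lowest located minimum, in electronic energy at B3LYP-D3(BJ)/def2-SVP in the gas phase.

Now keep those structures and change the basis set. This single point gives a 35.1 kcal/mol barrier above the reactant at its lowest located minimum, in electronic energy at B3LYP-D3(BJ)/6-31G(d)//B3LYP-D3(BJ)/def2-SVP in the gas phase. For the step as a whole there is a reaction energy of -6.1 kcal/mol between the reactant and the product, each at its lowest located minimum, in electronic energy at B3LYP-D3(BJ)/6-31G(d)//B3LYP-D3(BJ)/def2-SVP in the gas phase. In electronic energy in the gas phase, the change from B3LYP-D3(BJ)/def2-SVP to B3LYP-D3(BJ)/6-31G(d)//B3LYP-D3(BJ)/def2-SVP moves the barrier, counted from the reactant at its lowest located minimum, by 0.0 kcal/mol: the two values count as about the same.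

Another basis set comes next, again on the same structures. The calculation finds a 34.1 kcal/mol barrier above the reactant at its lowest located minimum, in electronic energy at B3LYP-D3(BJ)/def2-TZVP//B3LYP-D3(BJ)/def2-SVP in the gas phase. Between the two ends of the step stands a reaction energy of -5.7 kcal/mol between the reactant and the product, each at its lowest located minimum, in electronic energy at B3LYP-D3(BJ)/def2-TZVP//B3LYP-D3(BJ)/def2-SVP in the gas phase.

The last single point pairs the basis set of the first one with a different functional. On the optimised saddle point it yields a 43.0 kcal/mol barrier above the reactant at its lowest located minimum, in electronic energy at M06-2X/6-31G(d)//B3LYP-D3(BJ)/def2-SVP in the gas phase. For the step as a whole it yields a reaction energy of -4.6 kcal/mol between the reactant and the product, each at its lowest located minimum, in electronic energy at M06-2X/6-31G(d)//B3LYP-D3(BJ)/def2-SVP in the gas phase. In electronic energy in the gas phase, the change from B3LYP-D3(BJ)/def2-SVP to M06-2X/6-31G(d)//B3LYP-D3(BJ)/def2-SVP raises the barrier, counted from the reactant at its lowest located minimum, by 7.9 kcal/mol. Outside that comparison, ωB97M-V/def2-TZVP, which benchmarks usually find more accurate, gives this step a barrier of 45.0 kcal/mol on the same geometries.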